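As drawn in `C[C@H:9]1[CH:5]=[C:1](c2ncco2)[CH2:6][N:8]=[N:2]1>>C/[CH:9]=[CH:5]/[C:1](c1ncco1)=[CH2:6].[N:8]#[N:2]`, a methyl group sits on C9 and an oxazole ring, joined through the carbon between its nitrogen and its oxygen, sits on C1. The step drawn here, read from left to right, is a retro-Diels-Alder loss of dinitrogen from a 3,6-dihydropyridazine to a diene.

The reactant is a six-membered ring of four carbons and two nitrogens, linked in the sequence C9, C5, C1, C6, N8, N2 and back to C9. N8 and N2 are joined by a double bond; each bears one ring carbon and no hydrogen. C5 and C1 are joined by the second double bond of the ring, with one hydrogen on C5 and the oxazole ring on C1. C6 is a methylene group between C1 and N8, and it has no substituent beyond its two hydrogens. C9 lies between C5 and N2, bears one hydrogen beside its methyl group, and is the one stereocentre of the molecule, with its configuration drawn.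

Two bonds break, C9-N2 and C6-N8. These are the two links of the ring to the nitrogen pair, and N8 and N2 leave as dinitrogen, with N8-N2 rising from a double to a triple bond. In the carbon chain, C9-C5 rises to a double bond, C1-C6 rises to a double bond, and C5-C1 drops to a single bond. The open-chain diene ends in a methylene group at C6 and in C9, which keeps its methyl group and its hydrogen and is no longer a stereocentre; the C9-C5 double bond is drawn trans, and the oxazole ring stays on C1.

B3LYP-D3(BJ)/def2-SVP, gas phase, for energies, geometries and harmonic frequencies alike; in this class one molecule passes through the saddle point, and both barriers count from the reactant at its lowest located minimum. Added here is the change in zero-point energy, the energy that a molecule's vibrations keep even at absolute zero. A correction of -1.8 kcal/mol leads from 9.4 kcal/mol in electronic energy to 7.6 kcal/mol with zero-point energy. Over 337 counted reactions of the class: a median of -1.8 kcal/mol, -2.0 kcal/mol to -1.6 kcal/mol for four in five. What to try on a further reaction of the class: take off 1.8 kcal/mol, allow a margin of 0.2 kcal/mol; at least four cases in five stayed inside that. For this reaction the median correction gives 7.6 kcal/mol, the computed barrier 7.6 kcal/mol: a gap of 0.0 kcal/mol, inside the margin.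

How often such an estimate holds was counted on some computed cases of the class; for further cases it may hold less often.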